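Bonds to make and break in `CCC[N+:4]([BH-:9](C)C)=[CH2:6]>>CCC[N:4]([B:9](C)C)[CH3:6]`: H9-C6 forms and B9-H9 breaks.

The step drawn here, read from left to right, is a hydride shift from boron to carbon in the Lewis adduct of a borane and an imine. The step starts from the Lewis adduct of the borane and the imine, and the B-N bond stays; the saddle point and the path are computed here for that adduct alone, in the gas phase.

The reactant is one molecule bearing two formal charges, plus on N4 and minus on B9. N4 has three partners: a propyl chain, B9, and C6, a methylene end tied to it by a double bond. B9 has four partners: N4, H9 and two methyl groups. C6 carries two hydrogens of its own, and H9 passes from B9 onto it, making C6 a methyl group on N4. C6-N4 drops to a single bond. The product carries no formal charges: N4 is a neutral nitrogen with three single bonds, to the propyl chain, C6 and B9, and B9 has three partners, N4 and the two methyl groups.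

Nothing was optimised in a solvent model: the gas-phase geometries are kept, and the energy in such a model is computed on them as they are; every barrier is taken from the reactant at its lowest located minimum; every barrier here is an electronic energy at B3LYP-D3(BJ)/def2-SVP. For this step a barrier of 28.1 kcal/mol in the gas phase stands beside one of 29.5 kcal/mol in a conductor-like polarizable continuum model of toluene: a change of +1.4 kcal/mol. Taking the 108 counted steps of the class together, the shift of the barrier has +1.4 kcal/mol as its median and +1.0 kcal/mol to +1.8 kcal/mol as the span of eight in ten; this step belongs to those counted and lies within that span. For a further step that belongs to this class, add 1.4 kcal/mol to its barrier in the gas phase to estimate the one in the conductor-like model of toluene, the margin being 0.4 kcal/mol, the span's greatest distance from the median; such a margin leaves the continuum model's own error aside. For the step at hand, 28.1 kcal/mol plus 1.4 kcal/mol gives 29.5 kcal/mol, the very value computed in the conductor-like model of toluene, to the tenth; with nothing added the gap would be 1.4 kcal/mol.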